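The forecaster saw the drawn structures and the bonds that change, and it saw no number from the calculation. The step as drawn is `O/N=C\[c:7]1[cH:4][cH:3]c2n1CC[C@H](N(CCC)CCC)C2.[CH3:5]>>[CH3:5][C@H:4]1[C:7](N2C(=[CH:3]1)C[C@H](CC2)N(CCC)CCC)/C=N\O`. The change drawn is an addition of a small carbon radical to a ring carbon of a five-membered aromatic ring. C4 bears one hydrogen and lies between C3 and C7. C7 bears the oxime side chain and is bonded to the ring nitrogen. The new bond is C4-C5, to the methyl radical. In the product C4 carries the methyl group and a hydrogen, and C7 is drawn as the radical centre.

The forecaster reasoned that losing the aromatic ring system would be the main cost. It thought a pyrrole ring would pay a moderate price next to benzene. The forecaster expected the unpaired electron to land on C7 once C4 turned tetrahedral. It judged that this radical would be well stabilised. It reasoned that the oxime double bond would share the electron and that the lone pair of the ring nitrogen would help. It reasoned that polar effects should be modest for the methyl radical. It thought the remote amine and the alkyl groups of the fused ring would have little direct effect. The forecaster reasoned that the barrier should lie somewhat under that of methyl addition to simple arenes, given this help at C7. It expected an early transition state with a long forming bond. It reasoned that a clearly exothermic addition should put C4-C5 on the long side of the usual distance.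

Now the energies. Barriers start from the isolated molecules, as gas-phase electronic energy. The origin of the structures and energies is the neural network potential OrbMol v2. The overall step comes with a -24.2 kcal/mol reaction energy between the separate, relaxed molecules of both sides. Methyl addition at C4 has a barrier that comes to 7.5 kcal/mol. The blind guess of 7.0 kcal/mol for the barrier lay 0.5 kcal/mol too low. The barrier belongs to a single initial conformer.

Two ring bonds meet at C4. The computation returns C7-C4 measuring 1.38 Å at the reactant end and C4-C3 at 1.41 Å at the path's start. Next comes C7-C4 at 1.41 Å in the transition state, with C4-C3 measuring 1.43 Å at the saddle point. Then come C7-C4 at 1.51 Å at the path's end and C4-C3 at 1.51 Å at the path's product end.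

That leaves the new bond to the methyl carbon. The optimised structures give C4-C5 of length 1.54 Å at the product end of the path, against C4-C5 at 2.22 Å in the transition structure. The guess of 2.32 Å for C4-C5 ended up 0.10 Å too long. The potential aims to copy ωB97M-V with def2-TZVPD. A fit to DFT on related steps raised the energy of the separated reactants by four tenths of a kcal/mol.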